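The forecaster had the drawn structures, the list of bonds that change, and the method to be used. It had no energy, no geometry and no bond order from the calculation.

The starting material `C[C:5]1=[CH:9][C:7](=O)[CH2:3]N1` is a five-membered ring that holds a nitrogen, a methylene carbon C3, a carbonyl carbon C7, an alkene carbon C9 and the methyl-bearing carbon C5. In the product `C[C:5]1([CH:9]=[C:7]=O)[CH2:3]N1` the ring has only three members: the nitrogen, C3 and C5. The labelled reaction is `C[C:5]1=[CH:9][C:7](=O)[CH2:3]N1>>C[C:5]1([CH:9]=[C:7]=O)N[CH2:3]1`. To get from one to the other, C3-C7 breaks and C3-C5 forms. C3 keeps its nitrogen and moves from one end of the three-carbon unit to the other end. The carbonyl carbon is left outside the ring as the middle atom of a ketene, attached through C9 to C5.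

The forecaster reasoned that the migrating carbon would have to be partly bonded to both C5 and C7 at once. It pictured a tight four-atom arrangement of C3, C5, C9 and C7, and it thought that the orbitals would not allow a smooth passage through it. The product was expected to be costly as well, since the forecaster judged the small ring, the loss of conjugation and the ketene to be expensive. The forecaster thought that the nitrogen and the carbonyl oxygen could take up some charge while the old bond stretches, which should bring the barrier down somewhat. The forecaster argued that such a costly product should pull the transition state toward the product side. The new bond was therefore expected to be already short there, and the old bond was expected to be stretched but still present.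

Now to the optimised structures, geometry first. In the starting ring the calculation finds C3-C7 measuring 1.55 Å at the reactant end of the path. At the saddle point the reacting atoms form a ring of four atoms, and the old bond appears as C3-C7 measuring 2.70 Å at the transition state. On this distance, the forecast of 2.25 Å for C3-C7 was 0.45 Å too short.

The next bond to ask about is the new one. The saddle point shows C3-C5 measuring 2.02 Å. The optimised product has C3-C5 measuring 1.49 Å at the product end of the path. The blind forecast of 2.05 Å for C3-C5 at the transition state was 0.03 Å too long, which counts as a hit.

Lengths alone do not tell how much bonding is left or already there. For that, charges are IAO charges and bond orders are Wiberg bond orders in the IAO basis, at B3LYP-D3(BJ)/def2-SVP. The old link is down to a bond order of 0.10 for C3-C7 at the transition state, while the new one stands at a bond order of 0.55 for C3-C5. In terms of the distance travelled, C3-C7 has covered 89% of the way to its product bond order, and C3-C5 has covered 57% of the way to its product bond order. As for the sequence, along the path C3-C5 lags behind C3-C7, and the path runs in one stage. The two bonds of the carbon chain respond too: the computed values are a bond order of 1.62 for C7-C9 at the transition state and a bond order of 1.08 for C5-C9. Over both of the main events, the two forming and breaking bonds have made 73% of their change in bond order on average. Where the saddle point sits along the path is then settled: the blind forecast that the transition state would be late holds: the saddle point is late.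

The migrating carbon itself can be followed through its charge. The calculation has C3 with a charge of -0.20 e at the reactant end of the path and C3 with a charge of -0.32 e at the transition state.

What remains is the cost in energy. A word on conventions: what follows is electronic energy at ωB97M-V/def2-TZVP on geometries from B3LYP-D3(BJ)/def2-SVP in the gas phase wherever nothing else is named, with each barrier counted from the minimum at the reactant end of the path. The product side comes with a reaction energy of 40.5 kcal/mol in electronic energy between the minima at the two ends of the path at ωB97M-V/def2-TZVP//B3LYP-D3(BJ)/def2-SVP in the gas phase. The climb to the saddle point comes out as an 87.8 kcal/mol barrier in electronic energy above the minimum at the reactant end of the path at ωB97M-V/def2-TZVP//B3LYP-D3(BJ)/def2-SVP in the gas phase. Against that figure, the blind forecast of 62.0 kcal/mol for the barrier in electronic energy above the minimum at the reactant end of the path at ωB97M-V/def2-TZVP//B3LYP-D3(BJ)/def2-SVP in the gas phase was 25.8 kcal/mol too low.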